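`Fc1ccccc1[C:8]#[N+:4][S-:2].CCO[C:3]#[CH:6]>>CCO[c:3]1[s:2][n:4][c:8](-c2ccccc2F)[cH:6]1`

`Clc1ccc([C:8]#[N+:4][S-:2])cc1.CCO[C:3]#[CH:6]>>CCO[c:3]1[s:2][n:4][c:8](-c2ccc(Cl)cc2)[cH:6]1`

As drawn, from left to right, either reaction is a 1,3-dipolar cycloaddition of a nitrile sulfide to an alkyne.

The single change between the two structures is one halogen on the aryl ring attached to C8. In the 2-fluorophenyl member a fluorine stands ortho to that attachment; in the 4-chlorophenyl member a chlorine stands para to it. C8 is a reacting atom that gains a bond, and the aryl ring stands directly on it. Each halogen lies further off, on a ring carbon that takes no part in the bond changes. All else is common to the two reactions. One reactant in each is an aryl nitrile sulfide, a chain of C8, N4 and S2 with a triple bond C8-N4, a formal positive charge on N4 and a formal negative charge on S2. The other reactant is ethoxyethyne, a terminal alkyne with the triple bond C3-C6; C3 carries the ethoxy group through its oxygen and C6 carries a hydrogen. Two bonds form in each reaction, C8-C6 and S2-C3, and no drawn bond breaks. C8-N4 and C6-C3 are triple bonds in the reactants and ring bonds in the product. Each product is an isothiazole, a five-membered ring of three carbons, one nitrogen and one sulfur. Around the ring run S2, N4, C8, C6 and C3, with the ethoxy group on C3, a hydrogen on C6 and the aryl group on C8: 2-fluorophenyl in one product, 4-chlorophenyl in the other.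

The numbers compared are barriers at B3LYP-D3(BJ)/def2-SVP in the gas phase; both kinds of energy are computed on one set of geometries, optimised at B3LYP-D3(BJ)/def2-SVP, with the harmonic frequencies from there; two barriers that lie 1.0 kcal/mol or less apart count as too close to call; either member's barrier starts from the separated molecules; the zero-point-corrected energy is the electronic energy plus the zero-point energy of the harmonic vibrations. In electronic energy one finds a barrier of 8.2 kcal/mol for the 2-fluorophenyl member and of 3.2 kcal/mol for the 4-chlorophenyl member; the 4-chlorophenyl member's is the lower by 5.0 kcal/mol. The 2-fluorophenyl member comes to a barrier of 8.4 kcal/mol in the zero-point-corrected energy, the 4-chlorophenyl member to one of 3.6 kcal/mol, a gap of 4.8 kcal/mol with the 4-chlorophenyl member as the lower. With the change of the kind of energy the 2-fluorophenyl member's barrier moves by +0.2 kcal/mol and the 4-chlorophenyl member's by +0.4 kcal/mol; the gap between the two, counted as the 4-chlorophenyl member's barrier less the 2-fluorophenyl member's, changes from -5.0 kcal/mol to -4.8 kcal/mol, by 0.2 kcal/mol. With 312 pairs of 247 reactions of this class counted, a gap moves by 0.1 kcal/mol in the median where a barrier moves by 0.4 kcal/mol (sizes alone), and by 0.3 kcal/mol or less in eight pairs of ten; counted over the 99 pairs whose gap is called in electronic energy: the same order in the zero-point-corrected energy in 96, the other order in none, too close to call in 3; this pair is among those counted. With a further pair of the class in view, the gap in the zero-point-corrected energy is usually found within 0.3 kcal/mol of the gap in electronic energy; against a gap's 0.1 kcal/mol, a barrier's own median move is 0.4 kcal/mol: twice as much or more; what is counted is what the change of the kind of energy does to a pair's gap, not the error of the harmonic treatment. Here the gap moves by 0.2 kcal/mol, which is within the allowance of 0.3 kcal/mol; and the order stands: the lower barrier is the 4-chlorophenyl member's in electronic energy and in the zero-point-corrected energy.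

How often such an estimate holds was counted on some computed cases of the class; for further cases it may hold less often.

With the geometries unchanged, a better level, ωB97M-V/def2-TZVP, gives electronic barriers of 11.2 kcal/mol for the 2-fluorophenyl member and 10.3 kcal/mol for the 4-chlorophenyl member. By those values the two barriers are too close to rank. With zero-point energy, by the same corrections as above, they become 11.4 kcal/mol for the 2-fluorophenyl member and 10.7 kcal/mol for the 4-chlorophenyl member, so there the two barriers are too close to rank.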